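Notes to self on this step: `[CH2:9]=[S+:2][O-:7].COC(=O)[C:1]#[C:3]C(F)(F)F>>COC(=O)[C:1]1=[C:3](C(F)(F)F)[CH2:9][S:2][O:7]1`.

The forecaster thought the sulfine would act as a three-atom dipole, with C9 and O7 closing onto the two alkyne carbons in a single transition state and with no intermediate. Both new bonds were expected to form in that one event, though to different extents.

As drawn, from left to right, this step is a 1,3-dipolar cycloaddition of a sulfine (a thiocarbonyl oxide) to an alkyne.

Partner A is `[CH2:9]=[S+:2][O-:7]`, which bears S2, O7 and C9, and partner B is `COC(=O)[C:1]#[C:3]C(F)(F)F`, which bears C1 and C3.

What the drawing fixes, before any thinking: C1 carries the ester group and C3 carries the trifluoromethyl group. Two bonds form, C9-C3 and O7-C1, and they close a ring of five atoms: C1, C3, C9, S2 and O7. As drawn, C3-C1 is triple on the left and double on the right, and C9-S2 is double on the left and single on the right.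

Now the forecaster's path to its guesses. The forecaster reasoned that both groups on the alkyne would pull electron density out of the triple bond. It concluded that the alkyne should be the electron-poor side and that the sulfine should supply electrons through its carbon end. The forecaster argued that C9 would attack C3 because the ester group could stabilize negative charge developing on C1. O7 would then pair with C1, the forecaster reasoned. So the C9-C3 distance was expected to be the shorter of the two at the transition state, with O7-C1 noticeably longer and both well above their final lengths.

For the height of the barrier, the forecaster weighed two things. It judged sulfines to be reluctant dipoles, since the dipole would have to bend and the alkyne would have to distort its linear frame. Against that, it reasoned that the two groups would lower the acceptor orbital of the alkyne and that the new ring would gain a conjugated unit. The reaction should then be strongly downhill. For such a reaction the forecaster expected a transition state neither very early nor very late, in a central position along the path.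

Now the calculation. The saddle point comes with a single imaginary frequency of 367i cm-1, and the path runs in one stage.

How wide are the reacting ends at that point? Start with the carbon-carbon contact: the optimised structure has C9-C3 at 2.11 Å at the transition state. The forecast of 2.20 Å for C9-C3 is 0.09 Å longer than the calculated value and counts as a hit. On the other side of the ring-to-be, the same structure has O7-C1 at 2.36 Å. The forecast of 2.40 Å for O7-C1 is 0.04 Å longer than the calculated value and counts as a hit. For reference, the finished ring has C9-C3 at 1.51 Å at the product end of the path and O7-C1 at 1.34 Å.

Next, the energies. Unless something else is named, an energy here is an electronic energy at ωB97M-V/def2-TZVP on geometries from B3LYP-D3(BJ)/def2-SVP in the gas phase, and a barrier is counted from the separated molecules. The step as a whole comes out with a -57.7 kcal/mol reaction energy in electronic energy between the separate, relaxed molecules of the two sides at ωB97M-V/def2-TZVP//B3LYP-D3(BJ)/def2-SVP in the gas phase. For the climb, the computed value is a 15.3 kcal/mol barrier in electronic energy above the separated molecules at ωB97M-V/def2-TZVP//B3LYP-D3(BJ)/def2-SVP in the gas phase. The blind forecast of 18.0 kcal/mol for the barrier in electronic energy above the separated molecules at ωB97M-V/def2-TZVP//B3LYP-D3(BJ)/def2-SVP in the gas phase lies 2.7 kcal/mol over the calculated value.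

Then the frontier orbitals: the gap from the HOMO of partner B to the LUMO of partner A at B3LYP-D3(BJ)/def2-SVP, 6.1 eV, is larger than the gap from the HOMO of partner A to the LUMO of partner B at B3LYP-D3(BJ)/def2-SVP, 5.2 eV.

Which way does charge go? By bond order is meant the Wiberg bond order in the IAO basis, by charge the IAO charge, at B3LYP-D3(BJ)/def2-SVP. On that count, partner A has given up 0.07 e of charge at the transition state, and partner B has taken up 0.07 e of charge at the transition state.

How far have the new bonds come? The saddle point has C9-C3 with a bond order of 0.39 at the transition state and O7-C1 with a bond order of 0.22. Among the old bonds it has C9-S2 with a bond order of 1.37, C3-C1 with a bond order of 2.40 and S2-O7 with a bond order of 1.23. C9-C3 has covered 38% of the way to its product bond order, and O7-C1 has covered 19% of the way to its product bond order. Along the path O7-C1 lags behind C9-C3. In the motion across the saddle point, the split is this: of the stretching of the two forming bonds in the imaginary mode, C9-C3 makes up 85%. The two forming bonds have made 29% of their change in bond order on average at the transition state.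

As for where the saddle point sits on the path, the blind forecast that the transition state would be central does not hold: this is an early transition state.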